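How high is the barrier for `COC[C:2](=[O:6])[C:9](C)=[C:8](C)[CH3:5]>>COC/[C:2]([OH:6])=[C:9](\C)[C:8](C)=[CH2:5]`, and what margin should I keep when I carry it over to a further step of this class?

Two bonds are at stake: H5-O6 forms and H5-C5 breaks. The step drawn here, read from left to right, is a [1,5] sigmatropic shift of hydrogen from a methyl group, cis to the carbonyl group, to the oxygen of an enone or enal, giving a dienol.

Start from the reactant, a ketone whose carbonyl carbon C2 holds O6 by a double bond. C2 also carries a methoxymethyl group and the alkene carbon C9. C9 bears a methyl group and is double-bonded to C8. C8 bears two methyl groups, and one of them is C5, the carbon that holds H5 among its three hydrogens. Along the chain O6, C2, C9, C8, C5 the double bonds are C2-O6 and C8-C9. As H5 passes from C5 to O6, C5-C8 rises to a double bond and C9-C2 rises to a double bond, while C8-C9 drops to a single bond and C2-O6 drops to a single bond. The product `[CH2:5]=[C:8](C)/[C:9](C)=[C:2](\[OH:6])COC` is a dienol: O6 now bears the former H5 as a hydroxyl group on C2, and C5 is a methylene end on C8.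

Measured from the reactant at its lowest located minimum, the two barriers share one level, B3LYP-D3(BJ)/def2-SVP in the gas phase, which also gave geometries and harmonic frequencies; in this class one molecule passes through the saddle point. Vibrations keep half a quantum each even at absolute zero: the zero-point energy; its change on the way to the saddle point goes into the barrier. This step shows 26.2 kcal/mol as electronic barrier and 23.3 kcal/mol with zero-point energy, hence a correction of -2.9 kcal/mol. In the 225 steps counted for this class the median correction is -2.6 kcal/mol, four in five from -2.8 kcal/mol to -2.5 kcal/mol; this step's correction lies under that range. The rule to carry over: electronic barrier less 2.6 kcal/mol gives the barrier with zero-point energy, within 0.2 kcal/mol for at least four in five counted steps. For this step the median correction gives 23.6 kcal/mol, the computed barrier 23.3 kcal/mol: a gap of 0.3 kcal/mol, outside the margin.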